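Start with the bonds in `Fc1c(F)c(F)c(-c2ccc[n:4]c2)c(F)c1F.[CH2:3]1[O:7][O:8]1>>Fc1c(F)c(F)c(-c2ccc[n+:4]([O-:7])c2)c(F)c1F.[CH2:3]=[O:8]`: N4-O7 forms, O7-O8 breaks and O7-C3 breaks. Now read the right side of that scheme with me. What stays joined? C3 keeps O8, and O8-C3 rises to a double bond. No bond of the fluorinated ring in `Fc1c(F)c(F)c(-c2ccc[n:4]c2)c(F)c1F` changes as drawn. And what becomes of the three-membered ring of `[CH2:3]1[O:7][O:8]1`? It opens, O7 ends up on N4, and the drawn product carries a formal plus charge on N4 and a formal minus charge on O7.

The step drawn here, read from left to right, is an oxidation of a pyridine at nitrogen to its N-oxide by a dioxirane.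

Where do the structures come from? The saddle point and the minima on both sides were optimised at B3LYP-D3(BJ)/def2-SVP, and every other level you meet today is a single point on those structures. Two questions stand open for you. How high is the barrier? And how far do the barrier and the reaction energy differ from level to level?

Unless the sentence names something else, read every energy as electronic energy at B3LYP-D3(BJ)/def2-SVP in the gas phase and every barrier as measured from the separated molecules. For the barrier, the calculation arrives at a barrier of 11.5 kcal/mol at B3LYP-D3(BJ)/def2-SVP in the gas phase, in electronic energy, above the separated molecules. The whole reaction comes out with a reaction energy of -33.3 kcal/mol at B3LYP-D3(BJ)/def2-SVP in the gas phase, in electronic energy, between the separate, relaxed molecules of the two sides.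

Now take the other levels, one functional after another. Three of them share a functional and differ in basis set. What does the first of the three give? You read a barrier of 25.6 kcal/mol at M06-2X/6-31G(d)//B3LYP-D3(BJ)/def2-SVP in the gas phase, in electronic energy, above the separated molecules, and for the reaction a reaction energy of -23.2 kcal/mol at M06-2X/6-31G(d)//B3LYP-D3(BJ)/def2-SVP in the gas phase, in electronic energy, between the separate, relaxed molecules of the two sides. As for the shift, in electronic energy in the gas phase, the change from B3LYP-D3(BJ)/def2-SVP to M06-2X/6-31G(d)//B3LYP-D3(BJ)/def2-SVP raises the barrier, counted from the separated molecules, by 14.1 kcal/mol.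

On to the second basis set. Here the saddle point stands at a barrier of 23.3 kcal/mol at M06-2X/6-311+G(d,p)//B3LYP-D3(BJ)/def2-SVP in the gas phase, in electronic energy, above the separated molecules, and the reaction at a reaction energy of -27.3 kcal/mol at M06-2X/6-311+G(d,p)//B3LYP-D3(BJ)/def2-SVP in the gas phase, in electronic energy, between the separate, relaxed molecules of the two sides. The shift reads like this: in electronic energy in the gas phase, the change from B3LYP-D3(BJ)/def2-SVP to M06-2X/6-311+G(d,p)//B3LYP-D3(BJ)/def2-SVP raises the barrier, counted from the separated molecules, by 11.8 kcal/mol.

And the third? The calculation has a barrier of 25.8 kcal/mol at M06-2X/def2-TZVP//B3LYP-D3(BJ)/def2-SVP in the gas phase, in electronic energy, above the separated molecules, alongside a reaction energy of -25.7 kcal/mol at M06-2X/def2-TZVP//B3LYP-D3(BJ)/def2-SVP in the gas phase, in electronic energy, between the separate, relaxed molecules of the two sides. Once again you can state the shift: in electronic energy in the gas phase, the change from B3LYP-D3(BJ)/def2-SVP to M06-2X/def2-TZVP//B3LYP-D3(BJ)/def2-SVP raises the barrier, counted from the separated molecules, by 14.3 kcal/mol.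

Two levels remain, and you take them in turn. The first yields a barrier of 16.0 kcal/mol at PBE0-D3(BJ)/def2-TZVP//B3LYP-D3(BJ)/def2-SVP in the gas phase, in electronic energy, above the separated molecules, with a reaction energy of -29.5 kcal/mol at PBE0-D3(BJ)/def2-TZVP//B3LYP-D3(BJ)/def2-SVP in the gas phase, in electronic energy, between the separate, relaxed molecules of the two sides. For its shift, in electronic energy in the gas phase, the change from B3LYP-D3(BJ)/def2-SVP to PBE0-D3(BJ)/def2-TZVP//B3LYP-D3(BJ)/def2-SVP raises the barrier, counted from the separated molecules, by 4.5 kcal/mol.

What about the last one? You find a barrier of 21.1 kcal/mol at ωB97X-D/def2-TZVP//B3LYP-D3(BJ)/def2-SVP in the gas phase, in electronic energy, above the separated molecules, and a reaction energy of -29.0 kcal/mol at ωB97X-D/def2-TZVP//B3LYP-D3(BJ)/def2-SVP in the gas phase, in electronic energy, between the separate, relaxed molecules of the two sides. Its shift closes the round: in electronic energy in the gas phase, the change from B3LYP-D3(BJ)/def2-SVP to ωB97X-D/def2-TZVP//B3LYP-D3(BJ)/def2-SVP raises the barrier, counted from the separated molecules, by 9.6 kcal/mol.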